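What could the forecaster see, and what not? It had the structures of the step, `C[C@H:7](N)[C@H:4](N)[CH2:3][OH:2]>>C[C@H:7](N)[CH2:3][C@H:4](N)[OH:2]`, along with the bonds that change, the level and the medium. What it lacked was any number from the calculation.

Anyone can read the drawing. C3 is a methylene carbon that carries the hydroxyl oxygen O2 and is joined to C4. C4 bears an amino group and is joined to C7, which bears an amino group and a methyl group. In the product, C3 stands between C7 and C4, and O2 stands on C4 beside its amino group. So C7-C3 forms and C4-O2 forms, while C4-C7 breaks and C3-O2 breaks. Three things have to be known: how high the barrier is, how long the two carbon-oxygen distances are at the saddle point, and where on the path that point lies.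

The forecaster pictured a single transition state with four centres in which both migrating groups would bridge C3 and C4. It reasoned that such a structure would be costly. Two sigma bonds would be weakened at one time. The oxygen would have to span two carbons with a lone pair, and C7 would have to become a strongly distorted bridging centre. The forecaster thought the amino groups on C4 and C7 would soften that cost somewhat. It concluded that the barrier would be of the kind usual for an unassisted shift of an alkyl and a hydroxyl group. The forecaster reasoned that reactant and product would lie near in energy, and that the two migrations would be coupled. It inferred that the transition state would be central, roughly midway along the path. The oxygen was expected to bridge almost symmetrically. The forecaster reasoned that C4-O2 would be marginally the longer of the two distances, since oxygen would be arriving at the more substituted carbon.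

How high is the climb, then? Before any energy can count, its terms must be fixed: the level is ωB97M-V/def2-TZVP//B3LYP-D3(BJ)/def2-SVP in the gas phase and the energies are given in electronic energy, unless something else is named; a barrier is counted from the minimum at the reactant end of the path. For this step the calculation arrives at a barrier in electronic energy above the minimum at the reactant end of the path at ωB97M-V/def2-TZVP//B3LYP-D3(BJ)/def2-SVP in the gas phase that comes to 97.1 kcal/mol. The blind forecast of 62.0 kcal/mol for the barrier in electronic energy above the minimum at the reactant end of the path at ωB97M-V/def2-TZVP//B3LYP-D3(BJ)/def2-SVP in the gas phase was 35.1 kcal/mol too low. And the two ends of the path? Here the computed value is a reaction energy of -6.8 kcal/mol in electronic energy between the minima at the two ends of the path at ωB97M-V/def2-TZVP//B3LYP-D3(BJ)/def2-SVP in the gas phase. At this level the product lies further below the reactant than the forecaster expected.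

What do the oxygen distances look like? The departing side starts from C4-C7 measuring 1.55 Å at the reactant end of the path for the carbon framework, and the oxygen from C3-O2 measuring 1.41 Å, and the saddle point has C3-O2 measuring 2.03 Å at the transition state. The forecast of 1.95 Å for C3-O2 was 0.08 Å too short, which counts as a hit. The arriving side ends at C4-O2 measuring 1.42 Å at the product end of the path, and the optimised saddle point has C4-O2 measuring 2.32 Å at the transition state. The forecast of 1.98 Å for C4-O2 was 0.34 Å too short. The carbon framework needs the same check. Its new bond ends at C7-C3 measuring 1.55 Å at the product end of the path, and the saddle point has C7-C3 measuring 2.16 Å at the transition state beside C4-C7 measuring 2.41 Å.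

Lengths are one measure; what do the electrons add? The bond orders are of Wiberg's kind, in the IAO basis and the charges are IAO charges, at B3LYP-D3(BJ)/def2-SVP. The calculation places a charge of -0.53 e on O2 at the reactant end of the path, then a charge of -0.82 e on O2 at the transition state. C4 goes with a charge of -0.02 e on C4 at the reactant end of the path, then a charge of 0.11 e on C4 at the transition state. Among the bonds that break, the saddle point shows a C4-C7 bond order of 0.20 and a C3-O2 bond order of 0.30. Among those that form, it shows a C7-C3 bond order of 0.36 and a C4-O2 bond order of 0.16. How far has each one come? C4-C7 has covered 79% of the way to its product bond order, and C3-O2 has covered 71% of the way to its product bond order. C7-C3 has covered 37% of the way to its product bond order, and C4-O2 has covered 14% of the way to its product bond order. On average the four forming and breaking bonds stand at 50% of their change in bond order. Where, then, does the saddle point lie on the path? The blind forecast that the transition state would be central holds: the saddle point is central.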